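Take this step, and read the drawing with me: `O=[C:6]=[C:2](F)F.Clc1ccccc1C[C:8]#[CH:4]>>O=[C:6]1[C:2](F)(F)[C:8](Cc2ccccc2Cl)=[CH:4]1`. On the left you have two partners. In one of them, C2 carries two fluorine atoms and stands doubly bonded to C6, and C6 carries the oxygen. In the other, C8 and C4 share a triple bond. C4 is the end of the chain and carries a hydrogen. C8 carries a methylene group, and that methylene group leads on to a benzene ring with a chlorine on the ring carbon next door.

As drawn, from left to right, this step is a [2+2] cycloaddition of a ketene with an alkyne to a cyclobutenone.

Now count what must change, and you can do that from the drawing alone. Two bonds form, C2-C8 and C6-C4. C2-C6 drops to a single bond. C4-C8 is drawn triple on the left and double on the right. The product as drawn holds a four-membered ring. Read round that ring from C6 and you pass C2, then C8, then C4, and you are back at C6. The two fluorine atoms stay on C2, the oxygen stays on C6, and the methylene group stays on C8.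

For all that comes, note the convention: unless something else is named, barriers are counted from the complex of the two partners and given in electronic energy, in the gas phase, at B3LYP-D3(BJ)/def2-SVP. And for the bonds: the charges are IAO charges and the bond orders are of Wiberg's kind, in the IAO basis.

How high is the climb? The calculation gives an 8.9 kcal/mol barrier in electronic energy above the complex of the two partners at B3LYP-D3(BJ)/def2-SVP in the gas phase. Beside it stands an 11.0 kcal/mol barrier in electronic energy above the complex of the two partners at ωB97M-V/def2-TZVP//B3LYP-D3(BJ)/def2-SVP in the gas phase.

Where on the path does the transition state lie? The transition state comes at 19% of the stretch of the path in which the bonds change. How far have the two forming bonds come there? At the transition state the two forming bonds stand, on average, at 22% of their change in bond order; under 40% counts as early and over 60% as late, so it is early; the per cent of the stretch measures something else, the place on the way. Which of them has come further, C6-C4 or C2-C8? C6-C4 is further along than C2-C8 at the transition state.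

Do the two bonds change together or one after the other? Along the path C6-C4 changes before C2-C8. C6-C4 has made half of its change by 24% of the stretch of the path in which the bonds change, and C2-C8 has made half of its change by 64% of that stretch. The path runs in two stages through a single transition state, with no minimum between them.

Now keep your eye on C6 and C4, and on C2 and C8. The point at 50% of the stretch of the path in which the bonds change has an electronic energy at B3LYP-D3(BJ)/def2-SVP in the gas phase of 2.7 kcal/mol above the complex of the two partners, with 2.47 Å for C2-C8 (bond order 0.33), 1.56 Å for C6-C4 (0.81). Look next at C2-C8 once more. The point at 99% of that stretch has an energy of -35.7 kcal/mol, with 1.68 Å for C2-C8 (bond order 0.87), 1.48 Å for C6-C4 (1.01). From the point at 99% of that stretch the energy has 32.0 kcal/mol yet to fall to the minimum at the product end of the path. The step has a reaction energy that comes to -67.7 kcal/mol in electronic energy between the minima at the two ends of the path at B3LYP-D3(BJ)/def2-SVP in the gas phase.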